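Picture what the forecaster had in hand: the drawn structures, the list of bonds that change, and the question. It had no energy, no length and no bond order from any calculation. You can put yourself in the same seat. The reactant is `[H]/N=C(/C)C[C@@H](N)O`, and it falls apart into `C=CN` and `[H]/N=C(/C)O`. With labels on the reacting atoms the step is `[H]/N=[C:3](/C)[CH2:4][C@@H:5](N)[OH:6]>>N[CH:5]=[CH2:4].[H]/N=[C:3](/C)[OH:6]`.

What has to happen? The hydroxyl oxygen O6 sits on C5, the carbon that also bears the amino group. In the product it sits on C3, the imine carbon. C3-O6 forms, C5-O6 breaks, C4-C3 breaks. The bond C5-C4 rises to a double bond. Count the reacting atoms and you find C3, C4, C5 and O6, a ring of four atoms at the transition state.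

How did the forecaster go on from there? The forecaster reasoned that a ring this tight should be costly, since orbital overlap would be poor and several bonds would have to change at once. It reasoned that the substituents could soften the cost. The amino group on C5 was expected to support positive character there as the oxygen departs. The forecaster pictured C3 as electrophilic, so that the migrating oxygen could approach it as a nucleophile. The forecaster concluded that the barrier should lie above ordinary pericyclic values yet below a plain homolysis. For the geometry it expected both carbon-oxygen distances to be stretched, and it guessed that the forming one would be somewhat the longer of the two. The forecaster judged that the saddle point should sit in the middle of the path.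

Now to the calculation, and geometry comes ahead of energy. Where is the oxygen at the saddle point? Start with its new partner: the optimised structure has C3-O6 measuring 1.65 Å at the transition state, on the way to C3-O6 measuring 1.37 Å at the product end of the path. The blind forecast of 2.05 Å for C3-O6 at the transition state came out 0.40 Å too long. Turn to the old partner. You begin from C5-O6 measuring 1.43 Å at the reactant end of the path, and the saddle point shows C5-O6 measuring 2.13 Å at the transition state. On this length, the forecast of 1.95 Å for C5-O6 came out 0.18 Å too short. The carbon-carbon bond that must go has C4-C3 measuring 1.52 Å at the reactant end of the path and C4-C3 measuring 1.67 Å at the transition state.

How far has each bond come? A word on the yardstick: bond orders are Wiberg bond orders in the IAO basis and charges are IAO charges, at B3LYP-D3(BJ)/def2-SVP. For the oxygen's new bond, C3-O6 has made 58% of its change in bond order at the transition state. For its old one, C5-O6 has made 75% of its change in bond order. For the carbon skeleton, C4-C3 has made 24% of its change in bond order, and along the path C5-O6 changes before C4-C3. The remaining bond of the ring carries a bond order of 1.13 for C5-C4 at the transition state. You can also take the mean: on average the three forming and breaking bonds stand at 52% of their change in bond order. As to where the saddle point lies, the blind forecast that the transition state would be central holds: the saddle point is central.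

What does all this cost? The convention comes before any energy: energies are given in electronic energy at ωB97M-V/def2-TZVP//B3LYP-D3(BJ)/def2-SVP in the gas phase, unless something else is named, and a barrier is counted from the minimum at the reactant end of the path. The products end of the path gives a reaction energy in electronic energy between the minima at the two ends of the path at ωB97M-V/def2-TZVP//B3LYP-D3(BJ)/def2-SVP in the gas phase that comes to 9.1 kcal/mol. The climb to the four-atom ring comes out as a 64.3 kcal/mol barrier in electronic energy above the minimum at the reactant end of the path at ωB97M-V/def2-TZVP//B3LYP-D3(BJ)/def2-SVP in the gas phase. The blind forecast of 48.0 kcal/mol for the barrier in electronic energy above the minimum at the reactant end of the path at ωB97M-V/def2-TZVP//B3LYP-D3(BJ)/def2-SVP in the gas phase came out 16.3 kcal/mol too low.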